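In `FC(F)(F)c1cccc[n:9]1.CC(C)[C:7](=[O:2])[O:6][OH:3]>>FC(F)(F)c1cccc[n+:9]1[O-:3].CC(C)[C:7]([OH:2])=[O:6]`, the bonds N9-O3 and H3-O2 have to be made, and the bonds O3-H3 and O3-O6 have to be broken. The step drawn here, read from left to right, is an oxidation of a pyridine at nitrogen to its N-oxide by a peracid. The pyridine `FC(F)(F)c1cccc[n:9]1` is a six-membered ring with N9 as its one nitrogen. One ring carbon bonded to N9 carries a trifluoromethyl group, and the other ring carbon bonded to N9 carries a hydrogen. The peracid `CC(C)[C:7](=[O:2])[O:6][OH:3]` is an open chain: an isopropyl group stands on C7, C7 is double-bonded to O2 and single-bonded to O6, O6 is joined to O3, and O3 carries H3. O3 passes from O6 to N9, and the new bond N9-O3 gives the product `[O-:3][n+:9]1ccccc1C(F)(F)F`, with a formal positive charge on N9 and a formal negative charge on O3. In that product O3 bears no hydrogen and is bonded to N9 alone. H3 passes from O3 to O2. At C7, the bond C7-O2 drops to a single bond and O6-C7 rises to a double bond. The second product, `CC(C)[C:7](=[O:6])[OH:2]`, is a carboxylic acid in which the former H3 is bonded to O2 and O6 is the carbonyl oxygen, both on the C7 that bears the isopropyl group. Every barrier is taken from the separated molecules; a solvent model enters by single points alone, on the geometries optimised in the gas phase; one level serves throughout, B3LYP-D3(BJ)/def2-SVP, and the energies are electronic. The barrier of this step is 9.8 kcal/mol in a conductor-like polarizable continuum model of acetonitrile, 11.3 kcal/mol in the SMD (solvation model based on density) continuum model of acetonitrile; that makes a shift of +1.5 kcal/mol. Looking at all 56 counted steps of this class, a median shift of +1.4 kcal/mol is found, and a span of +0.9 kcal/mol to +1.7 kcal/mol for eight of ten; this step does not belong to those counted and lies within that span. Where a further step of this class comes in, the barrier in the SMD model of acetonitrile is estimated as the one in the conductor-like model of acetonitrile plus 1.4 kcal/mol; the margin that goes with the estimate is 0.5 kcal/mol, the span's greatest distance from the median; the margin tells how well the one model's barrier can stand in for the other's, nothing on either model's accuracy. For the step at hand, 9.8 kcal/mol plus 1.4 kcal/mol gives 11.2 kcal/mol; in the SMD model of acetonitrile the calculation finds 11.3 kcal/mol; the gap, 0.1 kcal/mol, lies inside the margin; had nothing been added, 1.5 kcal/mol would lie between the two. On the same geometries the more reliable ωB97M-V/def2-TZVP puts this step's gas-phase barrier 11.2 kcal/mol higher than B3LYP-D3(BJ)/def2-SVP does.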